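Start with the groups on the reacting atoms, as drawn in `C/[N:4]=[C:6](\C1CC1)[N-:8][N+:7]#[C:1]c1cccc([N+](=O)[O-])c1>>C[n:4]1[c:6](C2CC2)[n:8][n:7][c:1]1-c1cccc([N+](=O)[O-])c1`. The step drawn here, read from left to right, is a ring closure of an N-imidoyl nitrile imine to a 4H-1,2,4-triazole. C1 carries a phenyl ring with a nitro group meta to the point of attachment, and its one other bonding partner is N7, through a drawn triple bond. N7 holds the formal positive charge and is bonded to N8, which holds the formal negative charge. N8 is bonded to C6, and C6 carries a cyclopropyl group besides a drawn double bond to N4. N4 carries a methyl group. Read along the chain, the atoms run C1, N7, N8, C6, N4, with the aryl carbon at one end and the methylated nitrogen at the other. The two formal charges sit on adjacent atoms and cancel, which leaves the molecule neutral. The bond that forms is C1-N4, joining the two ends of that chain. C6-N4 drops to a single bond, N8-C6 rises to a double bond, and C1-N7 goes from a drawn triple bond to a drawn double bond. What is new in `C[n:4]1[c:1](-c2cccc([N+](=O)[O-])c2)[n:7][n:8][c:6]1C1CC1` is the five-membered ring closed by C1-N4, drawn free of formal charges, with N4 now bonded to C1 as well as to its methyl group and C6. On geometries from B3LYP-D3(BJ)/def2-SVP throughout: electronic energies in the gas phase, with barriers from the reactant at its lowest located minimum. Between B3LYP/def2-SVP and B3LYP-D3(BJ)/def2-SVP this step's barrier moves by -1.6 kcal/mol: from 5.4 kcal/mol to 3.8 kcal/mol. In its class 65 steps are computed alike, median move -1.5 kcal/mol; eight of ten are found in the span from -1.7 kcal/mol to -1.1 kcal/mol: this step lies inside that span. For a next step of this class computed alike, add the class's median to its barrier at B3LYP/def2-SVP and allow 0.4 kcal/mol either way for the barrier at B3LYP-D3(BJ)/def2-SVP: the sum lay that near in eight of ten or more of the steps counted. With nothing added this step's barriers at B3LYP/def2-SVP and at B3LYP-D3(BJ)/def2-SVP lie 1.6 kcal/mol apart; with the median added the sum reads 3.9 kcal/mol and misses by 0.1 kcal/mol: within the allowance. This step is not among the 65 steps counted.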